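Question: how high is the barrier for the ring contraction `O=[c:3]1[nH][cH:1][cH:9][o:2]1>>O=[C:3]1N[C@@H:1]1[CH:9]=[O:2]`, and by how much does the number move when the level of theory changes?

Two bonds carry the change as drawn: C3-C1 forms and C3-O2 breaks. In the reactant `O=[c:3]1[nH][cH:1][cH:9][o:2]1` five atoms make up the ring. The carbonyl carbon C3 is bonded to the ring nitrogen and to the ring oxygen O2; the nitrogen is bonded to C1, C1 to C9, and C9 to O2. When C3 lets go of O2 and takes hold of C1, the nitrogen, C1 and C3 close a ring of three atoms, and C9 is left outside that ring with O2 attached to it. C9-O2 rises to a double bond, so that C9 and O2 become the aldehyde group of the product `O=[C:3]1N[C@@H:1]1[CH:9]=[O:2]`. C9-C1 drops to a single bond, the link between the aldehyde group and the new ring. The exocyclic oxygen on C3 and the nitrogen with its hydrogen keep their neighbours throughout.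

At the saddle point the reacting atoms C3, C1, C9 and O2 form a ring of four atoms. This saddle point and the minima on both sides of it were optimised at B3LYP-D3(BJ)/def2-SVP; every other level enters as a single point on those same geometries.

What is open, then? How high does the saddle point stand above the reactant minimum, what does each of the other levels make of the same climb, and what does the product cost against the reactant?

A convention comes before any energy: unless something else is named, an energy here is an electronic energy at B3LYP-D3(BJ)/def2-SVP in the gas phase, and a barrier is counted from the minimum at the reactant end of the path.

As for the barrier, on the geometries optimised at B3LYP-D3(BJ)/def2-SVP, the saddle point's and those of the minima on both sides, the barrier in electronic energy above the minimum at the reactant end of the path in the gas phase comes to 62.1 kcal/mol at B3LYP/def2-SVP, 63.0 kcal/mol at ωB97M-V/def2-TZVP and 61.9 kcal/mol at B3LYP-D3(BJ)/def2-SVP.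

The reaction energies belong in a paragraph of their own. For the ring contraction the calculation gives a reaction energy of 42.5 kcal/mol in electronic energy between the minima at the two ends of the path at B3LYP/def2-SVP//B3LYP-D3(BJ)/def2-SVP in the gas phase. It also gives a reaction energy of 42.6 kcal/mol in electronic energy between the minima at the two ends of the path at B3LYP-D3(BJ)/def2-SVP in the gas phase. Next comes a reaction energy of 42.5 kcal/mol in electronic energy between the minima at the two ends of the path at ωB97M-V/def2-TZVP//B3LYP-D3(BJ)/def2-SVP in the gas phase.

Now the shifts of the barrier, in the same order of levels. At B3LYP-D3(BJ)/def2-SVP, in electronic energy, the D3(BJ) dispersion term moves the barrier, counted from the minimum at the reactant end of the path, by 0.3 kcal/mol, which counts as about the same. Going from B3LYP-D3(BJ)/def2-SVP to ωB97M-V/def2-TZVP//B3LYP-D3(BJ)/def2-SVP, in electronic energy in the gas phase, raises the barrier, counted from the minimum at the reactant end of the path, by 1.1 kcal/mol.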